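`c1c[n:4][c:1]([N:7]=[N+:9]=[N-:3])o1>>c1c[n:4]2[n:3][n:9][n:7][c:1]2o1`

`Clc1co[c:1]([N:7]=[N+:9]=[N-:3])[n:4]1>>Clc1co[c:1]2[n:7][n:9][n:3][n:4]12`

Read from left to right, both reactions drawn here are of one class: each is an azide-tetrazole ring closure.

Same in both the hydrogen member and the chloro member: the starting molecule is an oxazole, a five-membered ring of one oxygen, one nitrogen and three carbons, with an azide chain on the ring carbon between oxygen and nitrogen. Labels: that carbon is C1, the ring nitrogen is N4, and the chain runs N7, N9, N3 outward from C1, with N3 as its free end. In both reactions the free end bonds to the ring nitrogen: N4-N3 forms, and as drawn no bond breaks. Each product is a bicycle, a tetrazole ring fused to the oxazole ring, the two sharing C1-N4. The one change sits on the unlabelled ring carbon bonded to N4, next to the atom that gains the new bond: the hydrogen member has hydrogen there, the chloro member chlorine. The group stays on that carbon in the product.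

The energies at both levels rest on the geometries optimised at B3LYP-D3(BJ)/def2-SVP; the zero of both barriers is the reactant at its lowest located minimum; which barrier is the lower is said only for gaps over 1.0 kcal/mol; the barriers are told in electronic energy, in the gas phase.

At M06-2X/def2-TZVP the calculation gives 31.4 kcal/mol for the hydrogen member and 33.3 kcal/mol for the chloro member; the gap is 1.9 kcal/mol, and the lower barrier is the hydrogen member's.

At ωB97M-V/def2-TZVP, the hydrogen member has a barrier of 27.3 kcal/mol and the chloro member one of 29.1 kcal/mol; the gap is 1.8 kcal/mol, and the lower barrier is the hydrogen member's.

From M06-2X/def2-TZVP to ωB97M-V/def2-TZVP the hydrogen member's barrier moves by -4.1 kcal/mol and the chloro member's by -4.2 kcal/mol; the gap between the two, counted as the chloro member's barrier less the hydrogen member's, changes from +1.9 kcal/mol to +1.8 kcal/mol, by 0.1 kcal/mol.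

Taking the counted pairs of the class together, 424 pairs of 368 reactions, the sizes of the moves have these medians: 3.5 kcal/mol for a barrier, 0.1 kcal/mol for a gap; for eight of ten gaps the move is 0.1 kcal/mol or less; among the 58 pairs with a called gap at M06-2X/def2-TZVP the order is the same at ωB97M-V/def2-TZVP for 51, the other way round for none and too close to call for 7; the count holds this pair too.

Turning to a further pair of the class, the gap at ωB97M-V/def2-TZVP is estimated as the gap at M06-2X/def2-TZVP, plus or minus 0.1 kcal/mol in eight cases of ten; a single barrier is another matter: its median move, 3.5 kcal/mol, is at least twice the gap's, 0.1 kcal/mol; these numbers are on the change of level alone, not on how true either level is.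

This pair's own move of the gap, 0.1 kcal/mol, lies within the 0.1 kcal/mol of eight in ten; the pair's order holds: the hydrogen member has the lower barrier at M06-2X/def2-TZVP and at ωB97M-V/def2-TZVP.

How often such an estimate holds was counted on some computed cases of the class; for further cases it may hold less often.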